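Which bonds change when this nitrile imine meets this alkene, and what can we say about the barrier of the step?

Let's read the groups off the drawing, `[CH:4]#[N+:5][NH-:8].CCC[CH:6]=[CH2:7]>>CCC[C@@H:6]1[NH:8][N:5]=[CH:4][CH2:7]1`: C4 and N8 each carry one hydrogen, C6 carries a propyl chain and one hydrogen, and C7 is a methylene end.

As drawn, from left to right, this step is a 1,3-dipolar cycloaddition of a nitrile imine to an alkene.

In `[CH:4]#[N+:5][NH-:8]`, C4 is triply bonded to N5, which bears the positive formal charge, and N8 bears the negative one. In `[CH2:7]=[CH:6]CCC`, the double bond lies between C6 and C7. Two bonds form: C4-C7 joins the carbon of the nitrile imine to the methylene end, and N8-C6 joins the terminal nitrogen to the propyl-bearing carbon. C7-C6 drops to a single bond, and C4-N5 is drawn double in the product. That product, `CCC[C@H:6]1[CH2:7][CH:4]=[N:5][NH:8]1`, has a five-membered ring of C6, N8, N5, C4 and C7, with C6 drawn as a stereocentre.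

Every barrier here is an electronic energy at B3LYP-D3(BJ)/def2-SVP; each barrier stands above the separated molecules; the geometries are those optimised in the gas phase, and a solvent model enters by single-point energies on them. For this step a barrier of 4.7 kcal/mol in the gas phase stands beside one of 7.3 kcal/mol in a conductor-like polarizable continuum model of acetonitrile; the shift with the change of medium is +2.6 kcal/mol. Looking at all 217 counted steps of this class, the barrier shifts by a median of +2.2 kcal/mol, in eight of ten steps by +1.4 kcal/mol to +3.0 kcal/mol; this step is one of the counted; it lies within that span. Where a further step of this class comes in, the barrier in the conductor-like model of acetonitrile is estimated as the one in the gas phase plus 2.2 kcal/mol; the margin on that is 0.8 kcal/mol (so far does the span reach from its median); the margin tells how well the one medium's barrier can stand in for the other's, nothing on the continuum model's accuracy. For the step at hand, 4.7 kcal/mol plus 2.2 kcal/mol gives 6.9 kcal/mol; the barrier computed in the conductor-like model of acetonitrile is 7.3 kcal/mol, so that 0.4 kcal/mol lies between the two, inside the margin; with nothing added the gap would be 2.6 kcal/mol.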